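In `C[C:1](/[CH:4]=[C:3](/c1cccnc1)[CH:9]=[CH2:6])=[C:5]=O>>C[C:1]1=[CH:4][C:3](c2cccnc2)=[CH:9][CH2:6][C:5]1=O`, the reactant carries a methyl group on C1 and a pyridine ring on C3, and C1 is doubly bonded to the ketene carbon C5, which bears the oxygen. As drawn, from left to right, this step is a six-electron ring closure of a dienylketene to a cyclohexa-2,4-dienone. From C1 the chain of the reactant runs through C4, which bears one hydrogen, to C3, and on through C9, which also bears one hydrogen, to the terminal methylene carbon C6. Double bonds lie at C4-C3 and C9-C6. The new bond C5-C6 forms between the ketene carbon and the methylene end. C5-C1 drops to a single bond, and C5 becomes a ketone carbon. C1-C4 rises to a double bond, C4-C3 drops to a single bond, C3-C9 rises to a double bond, and C9-C6 drops to a single bond. The ring of the product has six carbons: C1, C4, C3, C9, C6 and C5. The barriers told here are electronic energies, all at B3LYP-D3(BJ)/def2-SVP; barriers are heights above the minimum at the reactant end of the path; the structures are the gas-phase ones throughout, and a solvent model is laid on them in single-point calculations. In the gas phase this step's barrier is 6.5 kcal/mol; in a conductor-like polarizable continuum model of toluene it is 6.2 kcal/mol: a change of -0.3 kcal/mol. In the class as counted, 67 steps, the shift of the barrier has -0.2 kcal/mol as its median and -0.3 kcal/mol to -0.1 kcal/mol as the span of eight in ten; this step, itself counted, lies at the lower edge of that span. Should a further step of the class come up, take 0.2 kcal/mol off its barrier in the gas phase to estimate the one in the conductor-like model of toluene; the margin on that is 0.1 kcal/mol, the span's greatest distance from the median; the margin tells how well the one medium's barrier can stand in for the other's, nothing on the continuum model's accuracy. Worked through for this step, 6.5 kcal/mol less 0.2 kcal/mol equals 6.3 kcal/mol, while the conductor-like model of toluene gives 6.2 kcal/mol, and that leaves 0.1 kcal/mol, inside the margin; had nothing been taken off, 0.3 kcal/mol would lie between the two.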